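`O[C:2](=[O:1])[CH:3]1[NH:5][CH2:4]1`

Start with the ring of six atoms in which everything happens: H5, N5, C4, C3, C2 and O1, closed by the contact between O1 and H5. You can trace it in the reactant `O[C:2](=[O:1])[CH:3]1[NH:5][CH2:4]1`. There N5, C3 and C4 make up a three-membered ring, N5 carries H5, and C3 carries the acid group whose carbonyl oxygen is O1. Now put the product beside it: `O[C:2]([OH:1])=[CH:3][N:5]=[CH2:4]`.

What has to happen between the two drawings? O1-H5 forms. N5-H5 breaks. C3-C4 breaks, and with that the small ring is gone. Around these three, C4-N5 rises to a double bond, C2-C3 rises to a double bond, and C2-O1 drops to a single bond. So the hydrogen travels from nitrogen to oxygen, and a carbon-carbon bond opens in the same step.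

That leaves you with three questions. Does the hydrogen let go of nitrogen as it takes hold of oxygen, or is there a gap between the two events? Where on the path does the transition state lie? And how high is it?

Two conventions, then we walk. For the bonds, the bond orders are of Wiberg's kind, in the IAO basis. For the energies, the level is B3LYP-D3(BJ)/def2-SVP in the gas phase and the energies are given in electronic energy, unless something else is named; a barrier is counted from the minimum at the reactant end of the path.

Take a point near the reactant end and look at three things: the distance from H5 to the carbonyl oxygen, the grip of nitrogen on H5, and the ring bond between the two carbons. In the calculation, 3% into the stretch of the path in which the bonds change, the electronic energy at B3LYP-D3(BJ)/def2-SVP in the gas phase stands at 13.0 kcal/mol above the minimum at the reactant end of the path; O1-H5 is 1.81 Å long (bond order 0.06), N5-H5 is 1.02 Å long (0.84), C3-C4 is 1.61 Å long (0.91).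

What do you watch next? Keep your eye on H5 and its two partners. It has one bond to give up and one to make, and the question is how these two changes are timed. On this the computed bond orders speak plainly: along the path N5-H5 and O1-H5 change together.

And the carbon-carbon bond? The place to inspect it is the top of the path, so find that top. According to the calculation, the transition state comes at 70% of the stretch of the path in which the bonds change. Look there at the same three bonds as you did near the start, hydrogen to oxygen, hydrogen to nitrogen, carbon to carbon: 70% into the stretch of the path in which the bonds change, the electronic energy at B3LYP-D3(BJ)/def2-SVP in the gas phase stands at 66.7 kcal/mol above the minimum at the reactant end of the path; O1-H5 is 1.04 Å long (bond order 0.65), N5-H5 is 1.70 Å long (0.19), C3-C4 is 1.85 Å long (0.49).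

How high is the climb, then? The path itself shows a barrier of 66.7 kcal/mol in electronic energy above the minimum at the reactant end of the path at B3LYP-D3(BJ)/def2-SVP in the gas phase. A second energy on the same geometries yields a barrier of 70.0 kcal/mol in electronic energy above the minimum at the reactant end of the path at ωB97M-V/def2-TZVP//B3LYP-D3(BJ)/def2-SVP in the gas phase.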